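Notes to self on one radical step: `[c:5]1c(OC[CH:6]=[CH2:7])c([C@H]2C[C@H](N(N2)C(=O)C)c2ccc(cc2)C)c(O)cc1>>c1cc(O)c(c2OC[C@H:6]([CH2:7])[c:5]21)[C@@H]1NN([C@@H](C1)c1ccc(C)cc1)C(=O)C`.

As drawn, one bond forms, C6-C5, and none breaks. C7-C6 is a double bond in the reactant and becomes single in the product.

Now the surroundings of the reacting atoms. C5 is the aromatic ring carbon with the unpaired electron, and it carries no substituent. Its ring neighbour bears the ether oxygen, and that oxygen runs through a methylene group to C6. C7 is the terminal methylene of the double bond. So joining C5 to C6 closes a new ring through the ether oxygen, and C7 stays outside that ring as a methylene with the unpaired electron in the product. C6 becomes a stereocentre. Further round the aromatic ring sit the nitrogen heterocycle, with its acetyl and methylphenyl groups, and a hydroxy group. Both lie outside the drawn bond changes.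

In kind, the step is a closure of a five-membered ring by an aryl radical at an allyl group.

Open questions: how close are C5 and C6 in the transition state? What has happened to C7-C6 there? How large is the barrier, and where does the product lie in energy?

The optimised structures have C6-C5 of length 2.33 Å in the transition structure and C6-C5 measuring 1.52 Å in the path's last minimum. They also have C7-C6 measuring 1.32 Å at the path's reactant end, C7-C6 measuring 1.34 Å at the saddle and C7-C6 measuring 1.48 Å at the product end.

On to the energies: the zero is the starting minimum, with gas-phase electronic energy. The neural network potential OrbMol v2 yielded structures and energies. The calculation shows a 2.5 kcal/mol barrier. For the whole step it finds a reaction energy of -36.9 kcal/mol, from the first minimum to the last. A single initial conformer underlies the barrier. The potential was trained to match ωB97M-V with def2-TZVPD.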